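The bonds to be made and broken stand in the reaction as drawn, `COC(=O)C[C:10](CC(=O)OC)([C:5](=[O:6])[O-:9])[N+:8](=[O:2])[O-:4]>>COC(=O)C[C:10](CC(=O)OC)=[N+:8]([O-:2])[O-:4].[C:5](=[O:6])=[O:9]`. As drawn, from left to right, this step is a loss of carbon dioxide from a nitroacetate anion. C5-C10 breaks, and that is the one bond the drawing takes apart. The drawing joins no atoms that start apart, so the new bonding has to be found among atoms already bonded to each other.

Start at C10. It has four neighbours: N8, C5 and two methylene arms, each of which ends in a methyl ester. The drawing leaves both arms unchanged. C5 belongs to the carboxylate: it bears O6 through a double bond and O9 through a single bond, and O9 carries a negative charge. N8 belongs to the nitro group: it carries a positive charge, a double bond to O2 and a single bond to O4, and O4 carries a negative charge. On the right of the arrow, C5, O6 and O9 stand alone as carbon dioxide. The other product keeps C10, N8, O2 and O4 in one fragment, with a negative charge on both O2 and O4 and a positive charge on N8. So C10-N8 rises to a double bond, O9-C5 rises to a double bond, and N8-O2 drops to a single bond.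

Unless something else is named, an energy here is an electronic energy at B3LYP-D3(BJ)/ma-def2-SVP (with p functions on hydrogen) in a conductor-like polarizable continuum model of water and a barrier is counted from the minimum at the reactant end of the path; the geometries were optimised in that medium too. Bond orders are Wiberg bond orders in the IAO basis and charges are IAO charges.

The bond to watch along the path is C5-C10. 3% into the stretch of the path in which the bonds change, the electronic energy at B3LYP-D3(BJ)/ma-def2-SVP (with p functions on hydrogen) in a conductor-like polarizable continuum model of water stands at 2.2 kcal/mol above the minimum at the reactant end of the path; C5-C10 is 1.68 Å long (bond order 0.77).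

Where does the transition state lie? 59% of the stretch of the path in which the bonds change lies before the transition state. How far has the breaking bond changed there? At the transition state the breaking bond stands at 69% of its change in bond order; under 40% counts as early and over 60% as late, so it is late; the per cent of the stretch measures something else, the place on the way. How high is the climb? The calculation gives a barrier of 11.3 kcal/mol at B3LYP-D3(BJ)/ma-def2-SVP (with p functions on hydrogen) in a conductor-like polarizable continuum model of water, in electronic energy, above the minimum at the reactant end of the path. Beside it stands a barrier of 15.4 kcal/mol at ωB97M-V/def2-TZVP//B3LYP-D3(BJ)/ma-def2-SVP (with p functions on hydrogen) in a conductor-like polarizable continuum model of water, in electronic energy, above the minimum at the reactant end of the path. The path runs in one stage.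

Again the atoms to look at are C5 and C10. 94% into the stretch of the path in which the bonds change, the electronic energy at B3LYP-D3(BJ)/ma-def2-SVP (with p functions on hydrogen) in a conductor-like polarizable continuum model of water stands at 8.6 kcal/mol above the minimum at the reactant end of the path; C5-C10 is 2.59 Å long (bond order 0.05). From the point at 94% of that stretch the energy has 5.5 kcal/mol yet to fall to the minimum at the product end of the path. The step has a reaction energy of 3.1 kcal/mol at B3LYP-D3(BJ)/ma-def2-SVP (with p functions on hydrogen) in a conductor-like polarizable continuum model of water, in electronic energy, between the minima at the two ends of the path.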